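As drawn, `N[CH:3]([CH3:4])[CH:7](O)[C:8](=O)O` is a short carbon chain. C3 bears an amino group and the methyl carbon C4. Its neighbour C7 bears a hydroxyl group and the carboxyl carbon C8. The products are `N/[CH:3]=[CH:7]/O` and `O=[C:8](O)[CH3:4]`. Reading the two sides against each other gives the bond changes. C3-C4 breaks, C7-C8 breaks, and C4-C8 forms as a new bond. C7-C3, single in the reactant, rises to a double bond in the enol-type fragment, which keeps both the amino and the hydroxyl group. The methyl carbon thus passes from one end of the C3, C7, C8 chain to the other, and the reacting atoms form a ring of four atoms at the transition state.

From the structures alone, the forecaster reasoned that a methyl group would be a poor migrating group, having neither a lone pair nor a pi system with which it could bridge. It expected the stretching of a carbon-carbon single bond, with the methyl group forced into a bridging position, to be the main cost of the step. The amino and hydroxyl groups were expected to give only limited support, and the carbonyl group was thought to offer an orbital that could receive the incoming methyl carbon. Concerning the sequence, the forecaster argued that the methyl group should start to leave C3 and attach to C8, with the amino group expected to support C3 meanwhile. The forecaster thought that C7-C8 would give way only once C8 carried the new methyl group. With the methyl carbon pictured midway and C7-C8 expected to be still largely intact, the saddle point should lie near the middle of the path. The forecaster concluded that the path would run in two stages through a single saddle, methyl transfer and then cleavage.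

Two conventions precede the computed path. For the energies, energies are given in electronic energy at B3LYP-D3(BJ)/def2-SVP in the gas phase, unless something else is named, and a barrier is counted from the minimum at the reactant end of the path. For the bonds, the bond orders are of Wiberg's kind, in the IAO basis.

The place to look on the way up is the methyl carbon and its two partners, C3 and C8: at 26% of the stretch of the path in which the bonds change the electronic energy at B3LYP-D3(BJ)/def2-SVP in the gas phase is 68.2 kcal/mol above the minimum at the reactant end of the path, with C4-C8 at 2.16 Å (bond order 0.23), C7-C8 at 1.51 Å (0.91), C3-C4 at 2.22 Å (0.54). The top of the profile corresponds to a 77.3 kcal/mol barrier in electronic energy above the minimum at the reactant end of the path at B3LYP-D3(BJ)/def2-SVP in the gas phase. A single-point refinement on the same geometries yields an 80.1 kcal/mol barrier in electronic energy above the minimum at the reactant end of the path at ωB97M-V/def2-TZVP//B3LYP-D3(BJ)/def2-SVP in the gas phase. On the height, the blind forecast of 68.0 kcal/mol for the barrier in electronic energy above the minimum at the reactant end of the path at B3LYP-D3(BJ)/def2-SVP in the gas phase came out 9.3 kcal/mol too low. As to location, the transition state comes at 40% of the stretch of the path in which the bonds change. The blind forecast that the transition state would be central holds: judged by how far the bond changes have come, the transition state is central.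

Beyond the saddle point the bond to inspect is the one that joins C7 to the carboxyl carbon. The calculation finds that at 74% of the stretch of the path in which the bonds change the electronic energy at B3LYP-D3(BJ)/def2-SVP in the gas phase is 48.5 kcal/mol above the minimum at the reactant end of the path, with C4-C8 at 1.53 Å (bond order 0.96), C7-C8 at 1.88 Å (0.44), C3-C4 at 2.67 Å (0.01). The individual bonds can be placed on the same scale: C3-C4 reaches half of its change at 27% of the stretch of the path in which the bonds change, and C7-C8 reaches half of its change at 72% of that stretch. Regarding the sequence of the two cleavages, the blind forecast that C3-C4 would change before C7-C8 along the path holds: along the path C7-C8 lags behind C3-C4. For the new bond and the second cleavage, along the path C7-C8 lags behind C4-C8. What remains is the shape of the path as a whole: the blind forecast that the path would run in two stages does not hold: the path runs in one stage.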